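I start with what is drawn: `CN(C)C(=O)[CH2:7][C:8](=O)[N:1]=[N+:3]=[N-:6]`. C8 is a carbonyl carbon. On one side it carries N1, the inner end of the azide chain that runs on through N3 to N6. On the other side it carries the methylene carbon C7, and C7 is joined to the carbonyl carbon of a dimethylamide group. The products are `CN(C)C(=O)[CH2:7][N:1]=[C:8]=O` and `[N:3]#[N:6]`. I go through the bonds. N1-N3 breaks. C7-C8 breaks. C7-N1 forms. So C7 moves from C8 to N1, and N3 and N6 leave as dinitrogen.

Now I ask how high the climb is. The forecaster pictured the loss of dinitrogen and the shift of C7 as one event, with no free nitrene in between. It reasoned that an alkyl carbon should migrate readily enough. The forecaster thought the neighbouring amide carbonyl would work against positive charge on the bridging carbon, so the barrier was expected somewhat above that of a plain alkyl case. For the reaction energy, the forecaster argued that the strong triple bond of dinitrogen and the stable isocyanate group should release much energy.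

I need a convention here: what follows is electronic energy at ωB97M-V/def2-TZVP on geometries from B3LYP-D3(BJ)/def2-SVP in the gas phase wherever nothing else is named, with each barrier counted from the reactant at its lowest located minimum. For this saddle point I take a 27.9 kcal/mol barrier in electronic energy above the reactant at its lowest located minimum at ωB97M-V/def2-TZVP//B3LYP-D3(BJ)/def2-SVP in the gas phase. Regarding that height, the blind forecast of 28.0 kcal/mol for the barrier in electronic energy above the reactant at its lowest located minimum at ωB97M-V/def2-TZVP//B3LYP-D3(BJ)/def2-SVP in the gas phase was 0.1 kcal/mol too high, which counts as a hit. On the energy between the two sides, the blind forecast of -45.0 kcal/mol for the reaction energy in electronic energy between the separate, relaxed molecules of the two sides at ωB97M-V/def2-TZVP//B3LYP-D3(BJ)/def2-SVP in the gas phase was 9.4 kcal/mol too high.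

That was one number for the barrier. I change the kind of energy step by step. With vibrations in their ground state included, I get a 24.7 kcal/mol barrier in electronic energy with zero-point energy above the reactant at its lowest located minimum at ωB97M-V/def2-TZVP//B3LYP-D3(BJ)/def2-SVP in the gas phase. The enthalpy of activation is the difference in enthalpy between the saddle point and the reactant, thermal energy included. Here it is a 25.2 kcal/mol barrier in enthalpy above the reactant at its lowest located minimum at ωB97M-V/def2-TZVP//B3LYP-D3(BJ)/def2-SVP in the gas phase. Next comes a 24.5 kcal/mol barrier in free energy (harmonic, 1 atm) above the reactant at its lowest located minimum at ωB97M-V/def2-TZVP//B3LYP-D3(BJ)/def2-SVP in the gas phase. With the low modes treated the other way I find a 24.4 kcal/mol barrier in free energy (low modes after Grimme, 1 atm) above the reactant at its lowest located minimum at ωB97M-V/def2-TZVP//B3LYP-D3(BJ)/def2-SVP in the gas phase. The other standard state leaves me with a 24.5 kcal/mol barrier in free energy (harmonic, 1 M) above the reactant at its lowest located minimum at ωB97M-V/def2-TZVP//B3LYP-D3(BJ)/def2-SVP in the gas phase.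

Now I keep the geometries and change the level. Side by side, the barrier in electronic energy above the reactant at its lowest located minimum in the gas phase, always with the saddle point and the minima on both sides as optimised at B3LYP-D3(BJ)/def2-SVP, comes to 35.8 kcal/mol at B3LYP-D3(BJ)/def2-SVP, 33.0 kcal/mol at M06-2X/6-31G(d), 35.4 kcal/mol at PBE0-D3(BJ)/def2-TZVP, 38.9 kcal/mol at ωB97X-D/def2-SVP and 27.9 kcal/mol at ωB97M-V/def2-TZVP. I set each against the geometry's own level. In electronic energy in the gas phase, the change from B3LYP-D3(BJ)/def2-SVP to M06-2X/6-31G(d)//B3LYP-D3(BJ)/def2-SVP lowers the barrier, counted from the reactant at its lowest located minimum, by 2.8 kcal/mol. In electronic energy in the gas phase, the change from B3LYP-D3(BJ)/def2-SVP to PBE0-D3(BJ)/def2-TZVP//B3LYP-D3(BJ)/def2-SVP moves the barrier, counted from the reactant at its lowest located minimum, by 0.4 kcal/mol, which counts as about the same. In electronic energy in the gas phase, the change from B3LYP-D3(BJ)/def2-SVP to ωB97X-D/def2-SVP//B3LYP-D3(BJ)/def2-SVP raises the barrier, counted from the reactant at its lowest located minimum, by 3.2 kcal/mol.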